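Start with the two partners as drawn. In `C=CC[N+:3](=[CH2:9])[O-:4]` the nitrogen N3 carries a formal positive charge, an allyl group, a double bond to the methylene carbon C9 and a single bond to O4, which bears the negative charge. In `CO/[CH:7]=[CH:6]/C` the double bond C7-C6 has a methoxy group on C7 and a methyl group on C6, on opposite sides of the double bond. The allyl group has a double bond of its own, but it takes no part in this step.

The product `C=CC[N:3]1[CH2:9][C@H:7](OC)[C@@H:6](C)[O:4]1` tells which ends meet. C9-C7 forms and O4-C6 forms, so the methoxy-bearing carbon ends up next to the ring methylene and the methyl-bearing carbon next to the ring oxygen. C9-N3 drops to a single bond, and C7-C6 drops to a single bond as well. The result is a saturated five-membered ring with nitrogen and oxygen side by side, and the allyl group still hangs on the nitrogen. At the saddle point the reacting atoms form a ring of five atoms, and the approach is exo. That saddle point and the minima on either side of it were optimised at B3LYP-D3(BJ)/def2-SVP in the gas phase; every other level named below is a single point on those structures.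

For anyone who wants to quote a barrier for this cycloaddition, the practical questions are these. How high is the climb at the level of the geometries? By how much does the number differ when another level is put on the same structures? On conventions, energies are given in electronic energy at B3LYP-D3(BJ)/def2-SVP in the gas phase, unless something else is named, and a barrier is counted from the separated molecules.

The shifts come before the barriers, with the same functional taken through its variants and the other functionals behind it. Set against B3LYP-D3(BJ)/def2-SVP, B3LYP/6-31G(d)//B3LYP-D3(BJ)/def2-SVP raises the barrier, counted from the separated molecules, by 8.4 kcal/mol, both in electronic energy in the gas phase (this shift includes the effect of dropping the dispersion correction). Set against B3LYP-D3(BJ)/def2-SVP, B3LYP-D3(BJ)/def2-TZVP//B3LYP-D3(BJ)/def2-SVP raises the barrier, counted from the separated molecules, by 5.1 kcal/mol, both in electronic energy in the gas phase. With the next functional, set against B3LYP-D3(BJ)/def2-SVP, PBE0-D3(BJ)/def2-TZVP//B3LYP-D3(BJ)/def2-SVP raises the barrier, counted from the separated molecules, by 3.5 kcal/mol, both in electronic energy in the gas phase. Set against B3LYP-D3(BJ)/def2-SVP, ωB97X-D/6-311+G(d,p)//B3LYP-D3(BJ)/def2-SVP raises the barrier, counted from the separated molecules, by 5.3 kcal/mol, both in electronic energy in the gas phase.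

Now the barriers themselves, in the same order of levels. At the starting level the calculation gives a barrier of 9.2 kcal/mol in electronic energy above the separated molecules at B3LYP-D3(BJ)/def2-SVP in the gas phase. The second entry is a barrier of 17.6 kcal/mol in electronic energy above the separated molecules at B3LYP/6-31G(d)//B3LYP-D3(BJ)/def2-SVP in the gas phase. Then comes a barrier of 14.4 kcal/mol in electronic energy above the separated molecules at B3LYP-D3(BJ)/def2-TZVP//B3LYP-D3(BJ)/def2-SVP in the gas phase. The fourth single point yields a barrier of 12.7 kcal/mol in electronic energy above the separated molecules at PBE0-D3(BJ)/def2-TZVP//B3LYP-D3(BJ)/def2-SVP in the gas phase. The series closes with a barrier of 14.6 kcal/mol in electronic energy above the separated molecules at ωB97X-D/6-311+G(d,p)//B3LYP-D3(BJ)/def2-SVP in the gas phase. Endo and exo go by the alkene's methyl group here, and not by its ether group.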